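Two bonds have to be made in `Br[C:6]#[N+:7][O-:3].C[C:1](C)=[N:9]C(F)(F)F>>C[C:1]1(C)[O:3][N:7]=[C:6](Br)[N:9]1C(F)(F)F`: C6-N9 and O3-C1. As drawn, from left to right, this step is a 1,3-dipolar cycloaddition of a nitrile oxide to an imine. No bond breaks outright as drawn; what gives way is bond order in the two partners. The nitrile oxide, `[O-:3][N+:7]#[C:6]Br`, is a chain of four heavy atoms: bromine on C6, a triple bond from C6 to N7, and a single bond from N7 to O3. N7 carries the formal positive charge and O3 the formal negative charge. The reacting ends of this chain are C6, whose one substituent is the bromine, and O3, which bears nothing beyond N7. The imine, `C[C:1](C)=[N:9]C(F)(F)F`, has its reacting atoms in the double bond between C1 and N9. C1 carries two methyl groups, and N9 carries a trifluoromethyl group, so neither reacting atom of the imine has a hydrogen on it. The carbon end of the nitrile oxide, C6, is the atom that bonds to the imine nitrogen, N9, and its oxygen end, O3, bonds to the imine carbon, C1. As these two bonds form, C6-N7 drops to a double bond and N9-C1 drops to a single bond. The formal charges of the nitrile oxide are gone from the drawn product, `C[C:1]1(C)[O:3][N:7]=[C:6](Br)[N:9]1C(F)(F)F`. Its new feature is a ring of five atoms. In that ring C1 now bears O3, N9 and the two methyl groups, while C6 bears the bromine and N9, and N9 keeps its trifluoromethyl group. Both barriers are electronic energies in the gas phase, counted from the separated molecules, on geometries from B3LYP-D3(BJ)/def2-SVP. The barrier of this step: 12.8 kcal/mol at B3LYP/def2-SVP; 5.0 kcal/mol at B3LYP-D3(BJ)/def2-SVP; the move, -7.8 kcal/mol. Eight of ten of the 66 steps of its class computed alike show a move between -9.1 kcal/mol and -5.9 kcal/mol, with a median of -7.9 kcal/mol: this step lies inside that span. A next step of this class computed alike: its barrier at B3LYP/def2-SVP plus the class's median, give or take 2.0 kcal/mol, is what to expect at B3LYP-D3(BJ)/def2-SVP: it held in eight of ten or more of these steps. For this step too the sum came within the allowance: 4.9 kcal/mol, 0.1 kcal/mol from its barrier at B3LYP-D3(BJ)/def2-SVP; taken as it is, the barrier at B3LYP/def2-SVP misses that at B3LYP-D3(BJ)/def2-SVP by 7.8 kcal/mol; this step is itself among the 66 steps counted.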